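The forecaster worked from a drawing. It could see the two structures, the bonds marked as changing, the level of theory, the medium and the questions put to it; it could see no number from the calculation, neither an energy nor a length nor a charge. Anyone holding the same drawing has this in front of them: `C[SiH:2](C)[C:5](c1c(F)c(F)c(F)c(F)c1F)=[O:4]>>C[SiH:2](C)[O:4][C:5]c1c(F)c(F)c(F)c(F)c1F`.

As drawn, from left to right, this step is a 1,2-shift of silicon from carbon to oxygen in an acylsilane.

Start on the left. Si2 carries two methyl groups and one hydrogen, and its fourth bond goes to C5. C5 is the carbonyl carbon: it is double-bonded to O4 and also carries a six-membered ring with a fluorine on each of the five other ring carbons. Nothing on the left joins Si2 to O4, so silicon has to travel from C5 across to its neighbour. Now the right side. Si2 keeps its two methyl groups and its hydrogen, and it now sits on O4. O4 stands between Si2 and C5, and C5 is left with two bonds, one to O4 and one to the ring. At that one spot, Si2-O4 forms and Si2-C5 breaks, and C5-O4 drops to a single bond. A reader with these two drawings can ask how high the barrier is, how long the two changing bonds are at the transition state, and what that transition state looks like.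

The forecaster pictured one unbroken migration with silicon bridging C5 and O4 at the transition state. The forecaster reasoned that the strong pull of silicon toward oxygen would pay for the lost carbon-oxygen pi bond. Even so, the product should lie well above the reactant. The transition state should then sit late and should look more like the product than the acylsilane. The pentafluorophenyl ring on C5 should accept electron density, and the oxygen lone pair should feed the empty orbital at C5. The forecaster thought that this would steady the transition state and that the ring would lower the barrier slightly. The forecaster guessed one figure for that barrier. It expected Si2-C5 to be stretched beyond its normal length at the transition state, and it expected Si2-O4 to be substantially formed by then.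

Now the calculation, with the geometry of the saddle point first. The bond that breaks is the place to start. The optimised reactant has Si2-C5 at 1.95 Å at the reactant end of the path, and the saddle point has Si2-C5 at 2.05 Å at the transition state. The forecast of 2.25 Å for Si2-C5 came out 0.20 Å too long.

The oxygen side comes next. The optimised product has Si2-O4 at 1.75 Å at the product end of the path, and the saddle point has Si2-O4 at 1.87 Å at the transition state. The forecast of 1.95 Å for Si2-O4 came out 0.08 Å too long, which counts as a hit.

Now the energy. The setting, unless another is named: electronic energy, ωB97M-V/def2-TZVP//B3LYP-D3(BJ)/def2-SVP, the gas phase, with a barrier measured from the reactant at its lowest located minimum. Between the two ends of the step, the calculation puts a reaction energy that comes to 23.8 kcal/mol between the reactant and the product, each at its lowest located minimum, in electronic energy at ωB97M-V/def2-TZVP//B3LYP-D3(BJ)/def2-SVP in the gas phase. Next, the barrier, counted from the reactant at its lowest located minimum, moves by 0.5 kcal/mol on the way from the gas phase into the SMD (solvation model based on density) continuum model of acetonitrile, at B3LYP-D3(BJ)/def2-SVP, in electronic energy: the two values count as about the same. Then the barrier, counted from the reactant at its lowest located minimum, moves by 0.5 kcal/mol on the way from the gas phase into the SMD (solvation model based on density) continuum model of toluene, at B3LYP-D3(BJ)/def2-SVP, in electronic energy: the two values count as about the same. Last comes the height of the barrier itself. Keeping the structures of the saddle point and of the minima on both sides as B3LYP-D3(BJ)/def2-SVP gave them, the barrier in electronic energy above the reactant at its lowest located minimum in the gas phase is 36.8 kcal/mol at B3LYP-D3(BJ)/def2-SVP, 33.1 kcal/mol at B3LYP/6-31G(d), 30.5 kcal/mol at M06-2X/def2-TZVP, 36.4 kcal/mol at ωB97X-D/def2-SVP and 30.2 kcal/mol at ωB97M-V/def2-TZVP. The blind forecast of 30.0 kcal/mol for the barrier in electronic energy above the reactant at its lowest located minimum at ωB97M-V/def2-TZVP//B3LYP-D3(BJ)/def2-SVP in the gas phase came out 0.2 kcal/mol too low, which counts as a hit.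

One question is left, the look of the saddle point. Bond orders are Wiberg bond orders in the IAO basis and charges are IAO charges, at B3LYP-D3(BJ)/def2-SVP. The saddle point has a bond order of 0.41 for Si2-O4 at the transition state, next to a bond order of 0.48 for Si2-C5 and a bond order of 1.57 for C5-O4. The charges on the three reacting atoms can be read in the same way, reactant end first. Si2 carries 0.90 e on Si2 at the reactant end of the path and 1.10 e on Si2 at the transition state. C5 carries 0.12 e on C5 at the reactant end of the path and 0.02 e on C5 at the transition state. O4 carries -0.37 e on O4 at the reactant end of the path and -0.45 e on O4 at the transition state. Back to the two bonds that the drawing marks. Si2-O4 stands at 59% of its change in bond order, and Si2-C5 stands at 45% of its change in bond order. On average the two forming and breaking bonds stand at 52% of their change in bond order, with a synchronicity of 0.86 at the transition state. The blind forecast that the transition state would be late does not hold: this is a central transition state.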